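Two molecules, one reacting carbon on one side and a ring on the other. The reaction as drawn: `N#Cc1cccc([N+:3]#[C-:8])c1.CS[c:9]1[n:5][n:4][c:10](SC)[n:2][n:11]1>>CS[C@:9]12[C:8](=[N:3]c3cccc(C#N)c3)[C@:10](SC)([N:4]=[N:5]1)[N:2]=[N:11]2`.

I start with the left side. C8 is the terminal carbon of the isocyanide, with a formal minus charge, and N3 next to it has a formal plus charge. N3 carries a benzene ring, and that ring has a cyano group meta to N3. On the other partner, the six-membered ring holds C9 and C10 opposite each other, and each of them carries a methylthio group. C9 sits between N5 and N11. C10 sits between N4 and N2.

The step drawn here, read from left to right, is a [4+1] cycloaddition of an isocyanide to a 1,2,4,5-tetrazine.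

I commit to the bonds. C8-C9 forms. C8-C10 forms. So C8 becomes a one-atom bridge between C9 and C10, and it keeps N3 by a double bond. N4-N5 rises to a double bond, and so does N11-N2. C9-N5 and C9-N11 each drop to a single bond, as do N2-C10 and C10-N4.

Now the energy. The saddle point and the minima on both sides were optimised at B3LYP-D3(BJ)/def2-SVP, in gas phase. Every other level is a single point on those geometries. Here the level is B3LYP-D3(BJ)/def2-SVP in the gas phase, energies are told in electronic energy and a barrier is measured from the separated molecules, save where something else is named.

How high is this saddle point? And how far does that number differ from level to level?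

I take the shifts now. I begin with the level whose name keeps the basis set. Going by the calculation, in electronic energy in the gas phase, the change from B3LYP-D3(BJ)/def2-SVP to B3LYP/def2-SVP//B3LYP-D3(BJ)/def2-SVP raises the barrier, counted from the separated molecules, by 7.0 kcal/mol. Then I turn to the level whose name changes both parts. On the same geometries, in electronic energy in the gas phase, the change from B3LYP-D3(BJ)/def2-SVP to M06-2X/6-31G(d)//B3LYP-D3(BJ)/def2-SVP moves the barrier, counted from the separated molecules, by 0.3 kcal/mol: the two values count as about the same.

Now the barriers themselves, in that order. In the calculation, the barrier in electronic energy above the separated molecules in the gas phase, always with the saddle point and the minima on both sides as optimised at B3LYP-D3(BJ)/def2-SVP, comes to 17.1 kcal/mol at B3LYP-D3(BJ)/def2-SVP, 24.1 kcal/mol at B3LYP/def2-SVP and 17.4 kcal/mol at M06-2X/6-31G(d).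

That leaves the two ends of the step. I keep the same order of levels. The step carries a reaction energy that comes to -0.3 kcal/mol between the separate, relaxed molecules of the two sides, in electronic energy at B3LYP-D3(BJ)/def2-SVP in the gas phase. Next comes a reaction energy that comes to 11.2 kcal/mol between the separate, relaxed molecules of the two sides, in electronic energy at B3LYP/def2-SVP//B3LYP-D3(BJ)/def2-SVP in the gas phase. The third entry is a reaction energy that comes to -2.9 kcal/mol between the separate, relaxed molecules of the two sides, in electronic energy at M06-2X/6-31G(d)//B3LYP-D3(BJ)/def2-SVP in the gas phase.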